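`O=[S:3]1(=O)[CH2:4][CH:8]=[CH:7][CH:10]=[C:1](C(F)(F)F)[CH2:2]1>>O=[S:3]=O.FC(F)(F)[C:1](/[CH:10]=[CH:7]\[CH:8]=[CH2:4])=[CH2:2]`

`CO[C:1]1=[CH:10][CH:7]=[CH:8][CH2:4][S:3](=O)(=O)[CH2:2]1>>CO[C:1](/[CH:10]=[CH:7]\[CH:8]=[CH2:4])=[CH2:2].O=[S:3]=O`

The two reactions shown share their class: either one, taken from left to right as drawn, is a cheletropic loss of sulfur dioxide from a 2,7-dihydrothiepine 1,1-dioxide to a hexa-1,3,5-triene whose middle double bond is cis along the chain.

Both the trifluoromethyl member and the methoxy member start from a seven-membered ring of six carbons and one sulfur, and that sulfur, S3, carries two oxygens. The left-hand side of each reaction is this single ring molecule, with double bonds between C8 and C7 and between C10 and C1. The right-hand side of each holds two molecules: sulfur dioxide, the same for both members, and an open chain of six carbons with three double bonds, running C2, C1, C10, C7, C8, C4. Two bonds break in each reaction, C4-S3 and C2-S3. C4-C8 rises to a double bond, C7-C10 rises to a double bond, and C1-C2 rises to a double bond. C8-C7 drops to a single bond, and C10-C1 drops to a single bond. The one changed group stands on C1 on both sides: a trifluoromethyl group in one member, a methoxy group in the other. C1 is an atom whose bonds change, and it is the neighbour of C2, which loses its bond to sulfur. C4, the carbon of the other broken bond, stands at the other end of the chain.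

In the solvent model no structure is relaxed again: reactants and products stand as optimised in the gas phase; which member has the lower, that is the more negative, reaction energy is said only for differences above 1.0 kcal/mol; for both members the reaction energy is taken between the separate, relaxed molecules of the two sides, right-hand side less left-hand side; the four reaction energies are electronic energies, computed at B3LYP-D3(BJ)/def2-SVP.

The trifluoromethyl member's reaction energy in the gas phase amounts to 14.1 kcal/mol, the methoxy member's to 12.8 kcal/mol: the methoxy member is lower in reaction energy by 1.3 kcal/mol.

The reaction energies in a conductor-like polarizable continuum model of acetonitrile are 17.7 kcal/mol (the trifluoromethyl member) and 15.8 kcal/mol (the methoxy member), so that the methoxy member lies 1.9 kcal/mol lower.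

On paper, the methoxy member's reaction forwards and the trifluoromethyl member's backwards add up to an exchange, whose energy is the methoxy member's reaction energy less the trifluoromethyl member's.

Between the gas phase and the conductor-like model of acetonitrile the shifts in reaction energy are +3.6 kcal/mol for the trifluoromethyl member, +3.0 kcal/mol for the methoxy member: the difference goes from -1.3 kcal/mol to -1.9 kcal/mol, a change of 0.6 kcal/mol.

In this class, where 128 pairs of 92 reactions are counted, a reaction energy shifts by 3.0 kcal/mol in the median, a difference by 0.4 kcal/mol (sizes only); eight in ten differences change by 0.7 kcal/mol at most; for the 82 pairs that can be ranked in the gas phase, the ranking in the conductor-like model of acetonitrile is the same in 70, reversed in none and too close to call in 12; this pair is part of that count.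

If a further pair from the class is to be judged, take the difference as it stands in the gas phase and use that value in the conductor-like model of acetonitrile: eight pairs out of ten stay within 0.7 kcal/mol; in 70 of the 82 ranked pairs the lower member stays the same; for a single reaction energy the median shift is 3.0 kcal/mol, two times the difference's 0.4 kcal/mol or more; the counts compare one setting with the other and give no verdict on the continuum model.

In this pair the difference changes by 0.6 kcal/mol, within the rule's 0.7 kcal/mol; in the gas phase as in the conductor-like model of acetonitrile, the lower reaction energy belongs to the methoxy member.

How often such an estimate holds was counted on some computed cases of the class; for further cases it may hold less often.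

The gas-phase reaction energies are better taken from ωB97M-V/def2-TZVP, which on the same geometries gives +22.8 kcal/mol for the trifluoromethyl member and +21.4 kcal/mol for the methoxy member.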